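In `C[C:2]#[N+:8][N-:1][C:4](c1ccc(Br)cc1)=[O:6]>>C[c:2]1[n:8][n:1][c:4](-c2ccc(Br)cc2)[o:6]1`, which bonds have to be made and broken, and how high is the barrier?

The one bond to be made is C2-O6, and the three other changes are changes of order, in N1-C4, C2-N8 and C4-O6. As drawn, from left to right, this step is a ring closure of an N-acyl nitrile imine to a 1,3,4-oxadiazole.

Let us read the reactant along its chain. A methyl group is attached to C2, and C2 is joined by a triple bond to N8. N8 carries the formal positive charge. Its neighbour N1 carries the formal negative charge and is joined by a single bond to C4. C4 is a carbonyl carbon: it holds O6 by a double bond, and its third substituent is a phenyl ring with a bromine atom para to C4. The chain runs C2, N8, N1, C4, O6, and its two ends are C2 and O6.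

Now take the changes one at a time. C2-O6 forms and joins those two ends. C4-O6 drops to a single bond. N1-C4 rises to a double bond. C2-N8, a triple bond in the reactant, drops to a double bond as drawn. Every link of the old chain stays in place, so nothing has to break. The bonds of the methyl group and the bromophenyl group stay as drawn.

What is new in the product is a five-membered ring of two carbons, two nitrogens and one oxygen, with both formal charges gone. C2 now bears its methyl group, N8 and O6, while C4 bears the bromophenyl group, N1 and O6.

On geometries from B3LYP-D3(BJ)/def2-SVP throughout: electronic energies in the gas phase, with barriers from the reactant at its lowest located minimum. At M06-2X/def2-TZVP this step's barrier is 8.4 kcal/mol, at ωB97M-V/def2-TZVP 5.1 kcal/mol: a move by -3.3 kcal/mol. Among the 97 steps of its class computed alike the median move is -3.2 kcal/mol; between -3.4 kcal/mol and -3.1 kcal/mol lie eight of ten: this step lies inside that span. What to allow for on a next step of this class computed alike: 0.2 kcal/mol around the barrier at M06-2X/def2-TZVP with the class's median added, as in eight of ten or more of these steps. This step's own sum, 5.2 kcal/mol, misses its barrier at ωB97M-V/def2-TZVP by 0.1 kcal/mol: within the allowance; without the median added the miss is 3.3 kcal/mol; this step is one of the 97 steps counted.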